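How high is the barrier of this step, and which of its many numbers should I quote?

That is a fair thing to ask, since one saddle point carries several correct numbers, so let us go slowly and begin with the drawing: `Br[c:3]1[cH:5][cH:4]o[cH:7]1.FC(F)(F)/[N:9]=[CH:8]/c1ccccc1>>FC(F)(F)[N:9]1[C@@H:4]2O[C@@H:7]([C:3](Br)=[CH:5]2)[C@@H:8]1c1ccccc1`. In the five-membered ring, bromine sits on C3, and C3 neighbours both C7 and C5. The ring oxygen links C7 and C4, and C5 stands between C3 and C4. In the other molecule, C8 carries a phenyl group and N9 a trifluoromethyl group, with a double bond between those two atoms. C7-C8 and C4-N9 are the two new bonds. C8-N9 drops to a single bond, as do C7-C3 and C5-C4, and C3-C5 rises to a double bond.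

The step drawn here, read from left to right, is a hetero-Diels-Alder reaction of a diene with a heterodienophile.

The saddle point in question is exo, and its reacting atoms form a ring of six atoms.

Take first what a forecaster expected from the structures alone. The forecaster reasoned that the ring would be a reluctant diene because it would have to surrender its aromatic stabilisation. The forecaster judged the imine a poor dienophile unless strongly activated. The forecaster argued that the trifluoromethyl group would help by withdrawing electron density from the carbon-nitrogen double bond. The bromine was thought to slow the step slightly. The forecaster concluded that the reaction energy would be below zero, because the lost ring stabilisation and imine conjugation would nearly offset the two new sigma bonds.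

Now for numbers, and first the convention: here the level is ωB97M-V/def2-TZVP//B3LYP-D3(BJ)/def2-SVP in the gas phase, energies are told in electronic energy and a barrier is measured from the separated molecules, save where something else is named.

The calculation arrives at a barrier that comes to 20.5 kcal/mol above the separated molecules, in electronic energy at ωB97M-V/def2-TZVP//B3LYP-D3(BJ)/def2-SVP in the gas phase.

The blind forecast of 24.0 kcal/mol for the barrier in electronic energy above the separated molecules at ωB97M-V/def2-TZVP//B3LYP-D3(BJ)/def2-SVP in the gas phase proved 3.5 kcal/mol too high.

Now walk through the kinds of energy, one at a time. Next in line stands a barrier that comes to 21.4 kcal/mol above the separated molecules, in electronic energy with zero-point energy at ωB97M-V/def2-TZVP//B3LYP-D3(BJ)/def2-SVP in the gas phase. Then comes a barrier that comes to 20.9 kcal/mol above the separated molecules, in enthalpy at ωB97M-V/def2-TZVP//B3LYP-D3(BJ)/def2-SVP in the gas phase. The step to free energy brings a barrier that comes to 35.5 kcal/mol above the separated molecules, in free energy (harmonic, 1 atm) at ωB97M-V/def2-TZVP//B3LYP-D3(BJ)/def2-SVP in the gas phase. Treating the low modes differently gives a barrier that comes to 36.4 kcal/mol above the separated molecules, in free energy (low modes after Grimme, 1 atm) at ωB97M-V/def2-TZVP//B3LYP-D3(BJ)/def2-SVP in the gas phase.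

One choice remains. A standard state is the reference concentration at which every dissolved species is taken to stand when its free energy is quoted. Switching to that reference gives a barrier that comes to 33.6 kcal/mol above the separated molecules, in free energy (harmonic, 1 M) at ωB97M-V/def2-TZVP//B3LYP-D3(BJ)/def2-SVP in the gas phase. The same switch with the low modes gives a barrier that comes to 34.5 kcal/mol above the separated molecules, in free energy (low modes after Grimme, 1 M) at ωB97M-V/def2-TZVP//B3LYP-D3(BJ)/def2-SVP in the gas phase.

Where does the step lead? The path gives a reaction energy that comes to 7.5 kcal/mol between the minima at the two ends of the path, in electronic energy at B3LYP-D3(BJ)/def2-SVP in the gas phase. The path also gives a reaction energy that comes to 1.7 kcal/mol between the minima at the two ends of the path, in electronic energy at ωB97M-V/def2-TZVP//B3LYP-D3(BJ)/def2-SVP in the gas phase. The separated molecules give a reaction energy that comes to -5.2 kcal/mol between the separate, relaxed molecules of the two sides, in electronic energy at ωB97M-V/def2-TZVP//B3LYP-D3(BJ)/def2-SVP in the gas phase.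

As for the balance of the step, the blind forecast of -6.0 kcal/mol for the reaction energy in electronic energy between the separate, relaxed molecules of the two sides at ωB97M-V/def2-TZVP//B3LYP-D3(BJ)/def2-SVP in the gas phase proved 0.8 kcal/mol too low, which counts as a hit.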